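`CO[C:6](=[CH2:7])[O:4][CH2:8]/[CH:1]=[CH:2]/c1ccccc1Cl`

C6 carries a methoxy group, O4 and a double bond to the methylene C7. O4 leads on to the methylene C8, which is attached to C1, and C1 is double-bonded to C2. C2 carries a benzene ring with a chlorine ortho to the point of attachment. As drawn: `CO[C:6](=[CH2:7])[O:4][CH2:8]/[CH:1]=[CH:2]/c1ccccc1Cl>>CO[C:6]([CH2:7][C@H:2](c1ccccc1Cl)[CH:1]=[CH2:8])=[O:4]`

As drawn, from left to right, this step is a Claisen-type [3,3]-sigmatropic rearrangement of an allyl vinyl or allyl aryl ether, sulfide or amine.

Reading across, C7-C2 forms and O4-C8 breaks. C6-O4 rises to a double bond and C8-C1 gains double-bond character. C7-C6 drops to a single bond, and C1-C2 does too. The reacting atoms form a ring of six atoms at the transition state, and its shape is a boat.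

The forecaster reasoned that the methoxy group should support positive character at C6. It reasoned that the aryl ring should support radical or anionic character at C2. It expected the boat to suffer eclipsing within the ring. The forecaster thought that the ortho chlorine would make the compact boat arrangement worse. It concluded that the boat barrier should sit above that of a chair.

The forecaster reasoned that trading a weak carbon-oxygen single bond and a carbon-carbon double bond for a strong carbon-carbon single bond and an ester carbonyl should release much energy. It expected the lost conjugation between the alkene and the ring to take back some of that gain. The forecaster concluded that the step should be strongly exothermic overall.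

Now the energies: what follows is electronic energy at ωB97M-V/def2-TZVP on geometries from B3LYP-D3(BJ)/def2-SVP in the gas phase, with each barrier counted from the reactant at its lowest located minimum, wherever nothing else is named. The climb to the saddle point is a barrier that comes to 24.5 kcal/mol above the reactant at its lowest located minimum, in electronic energy at ωB97M-V/def2-TZVP//B3LYP-D3(BJ)/def2-SVP in the gas phase. The blind forecast of 28.0 kcal/mol for the barrier in electronic energy above the reactant at its lowest located minimum at ωB97M-V/def2-TZVP//B3LYP-D3(BJ)/def2-SVP in the gas phase was 3.5 kcal/mol too high.

A second starting point lies on the path itself, and there the calculation has a barrier that comes to 21.3 kcal/mol above the minimum at the reactant end of the path, in electronic energy at ωB97M-V/def2-TZVP//B3LYP-D3(BJ)/def2-SVP in the gas phase.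

Next comes the level of theory. Keeping the structures of the saddle point and of the minima on both sides as B3LYP-D3(BJ)/def2-SVP gave them, the barrier in electronic energy above the reactant at its lowest located minimum in the gas phase is 19.0 kcal/mol at B3LYP-D3(BJ)/def2-SVP, 21.5 kcal/mol at B3LYP/6-31G(d), 16.8 kcal/mol at B3LYP-D3(BJ)/6-31G(d), 23.3 kcal/mol at ωB97X-D/6-311+G(d,p) and 24.5 kcal/mol at ωB97M-V/def2-TZVP. One shift at a time, set against B3LYP-D3(BJ)/def2-SVP, B3LYP/6-31G(d)//B3LYP-D3(BJ)/def2-SVP raises the barrier, counted from the reactant at its lowest located minimum, by 2.5 kcal/mol; both barriers are in electronic energy in the gas phase. Next, set against B3LYP-D3(BJ)/def2-SVP, B3LYP-D3(BJ)/6-31G(d)//B3LYP-D3(BJ)/def2-SVP lowers the barrier, counted from the reactant at its lowest located minimum, by 2.2 kcal/mol; both barriers are in electronic energy in the gas phase. Last of the three, set against B3LYP-D3(BJ)/def2-SVP, ωB97X-D/6-311+G(d,p)//B3LYP-D3(BJ)/def2-SVP raises the barrier, counted from the reactant at its lowest located minimum, by 4.3 kcal/mol; both barriers are in electronic energy in the gas phase.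

Two continuum models for each of two solvents close the list. The barrier, counted from the reactant at its lowest located minimum, moves by 0.2 kcal/mol on the way from the gas phase into a conductor-like polarizable continuum model of acetonitrile, at B3LYP-D3(BJ)/def2-SVP, in electronic energy: the two values count as about the same. With the second model of that solvent, the barrier, counted from the reactant at its lowest located minimum, moves by 0.5 kcal/mol on the way from the gas phase into the SMD (solvation model based on density) continuum model of acetonitrile, at B3LYP-D3(BJ)/def2-SVP, in electronic energy: the two values count as about the same. Over to the other solvent, the barrier, counted from the reactant at its lowest located minimum, moves by 0.1 kcal/mol on the way from the gas phase into a conductor-like polarizable continuum model of toluene, at B3LYP-D3(BJ)/def2-SVP, in electronic energy: the two values count as about the same. Its second model comes next: the barrier, counted from the reactant at its lowest located minimum, moves by 0.3 kcal/mol on the way from the gas phase into the SMD (solvation model based on density) continuum model of toluene, at B3LYP-D3(BJ)/def2-SVP, in electronic energy: the two values count as about the same.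

The step ends in a -34.4 kcal/mol reaction energy between the reactant and the product, each at its lowest located minimum, in electronic energy at ωB97M-V/def2-TZVP//B3LYP-D3(BJ)/def2-SVP in the gas phase. The blind forecast of -21.0 kcal/mol for the reaction energy in electronic energy between the reactant and the product, each at its lowest located minimum at ωB97M-V/def2-TZVP//B3LYP-D3(BJ)/def2-SVP in the gas phase was 13.4 kcal/mol too high. The path has a -37.6 kcal/mol reaction energy between the minima at the two ends of the path, in electronic energy at ωB97M-V/def2-TZVP//B3LYP-D3(BJ)/def2-SVP in the gas phase. The path also carries a -36.7 kcal/mol reaction energy between the minima at the two ends of the path, in electronic energy at B3LYP-D3(BJ)/def2-SVP in the gas phase.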